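The bonds that have to be made and broken are named by the atom labels of the drawn reaction, `C[C:1]#[N+:3][CH-:2][C:9](C1CCCC1)=[CH2:5]>>C[C:1]1=[N:3][CH:2]=[C:9](C2CCCC2)[CH2:5]1`. As drawn, from left to right, this step is a 1,5-electrocyclisation of a C-vinyl nitrile ylide. One bond has to be made, C1-C5, and no bond is drawn as broken outright; the other drawn changes are changes of bond order. On the left stands `[CH2:5]=[C:9]([CH-:2][N+:3]#[C:1]C)C1CCCC1`, an open chain with formal charges on two neighbouring atoms: plus on N3 and minus on C2. C1 carries a methyl group and is triply bonded to N3. C2 carries one hydrogen and is bonded to C9, which bears the cyclopentyl group and is doubly bonded to C5, a methylene end with two hydrogens. On the right stands `C[C:1]1=[N:3][CH:2]=[C:9](C2CCCC2)[CH2:5]1`, a neutral five-membered ring made up of C1, N3, C2, C9 and C5, with no formal charge left on any atom. The new bond C1-C5 closes this ring by joining the two ends of the reacting chain. C1-N3 drops to a double bond. C9-C5 drops to a single bond. C2-C9 rises to a double bond. C5 is now a ring methylene lying between C1 and C9. Both levels are run on one set of geometries, from B3LYP-D3(BJ)/def2-SVP; the energies are electronic, in the gas phase; a reaction energy is the difference between the reactant and the product, each at its lowest located minimum. From M06-2X/def2-TZVP to ωB97M-V/def2-TZVP this step's reaction energy goes from -46.0 kcal/mol to -49.9 kcal/mol: a shift of -3.9 kcal/mol. For this class (99 counted steps), the median shift is -3.9 kcal/mol and eight of ten fall between -4.2 kcal/mol and -3.2 kcal/mol; among those counted, this step lies inside that span. For a further step in this class, take 3.9 kcal/mol off the value at M06-2X/def2-TZVP, and the result estimates that step's reaction energy at ωB97M-V/def2-TZVP; 0.7 kcal/mol is the margin, as far as that span reaches from the median; such a margin covers the move from one level to the other and says nothing of the error left at the second. Worked on this step, -46.0 kcal/mol less 3.9 kcal/mol makes -49.9 kcal/mol: the value at ωB97M-V/def2-TZVP, to the tenth.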